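The diazo compound `COC(=O)[C:6](C#N)=[N+:1]=[N-:8]` carries a methyl ester group and a cyano group on C6, the carbon end of its three reacting atoms; N8 is the other end. In the alkene `CS[CH:5]=[CH2:7]` a methylthio group sits on C5, and C7 is a plain methylene end.

Which bonds must be made? C6-C7 forms and N8-C5 forms, giving `COC(=O)[C@@:6]1(C#N)[N:1]=[N:8][C@H:5](SC)[CH2:7]1`. In the transition state the reacting atoms form a ring of five atoms, with the ester carbonyl group s-cis to the C6-N1 double bond.

How high should the climb be? The forecaster reasoned, probably mistakenly, that the two groups on C6 make this carbon the electrophilic atom of the dipole; in a diazo compound the carbon is normally the nucleophilic end and the terminal nitrogen the electrophilic one. It reasoned that the sulfur lone pair pushes electron density onto C7. On its view of C6 the ends were matched and should meet easily, and the barrier was expected to lie below that of an unsubstituted pair. The forecaster thought that the s-cis arrangement would add something back.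

What should the ring closure release? The forecaster argued that two sigma bonds replace two pi bonds in an unstrained ring, so a large release of energy was expected. It thought that the lost delocalization of the dipole would temper the gain.

A convention is needed now: what follows is electronic energy at ωB97M-V/def2-TZVP on geometries from B3LYP-D3(BJ)/def2-SVP in the gas phase wherever nothing else is named, with each barrier counted from the separated molecules. For the saddle point the calculation gives a barrier of 20.7 kcal/mol in electronic energy above the separated molecules at ωB97M-V/def2-TZVP//B3LYP-D3(BJ)/def2-SVP in the gas phase. The blind forecast of 13.0 kcal/mol for the barrier in electronic energy above the separated molecules at ωB97M-V/def2-TZVP//B3LYP-D3(BJ)/def2-SVP in the gas phase was 7.7 kcal/mol too low.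

Across the whole step it finds a -30.1 kcal/mol reaction energy in electronic energy between the separate, relaxed molecules of the two sides at ωB97M-V/def2-TZVP//B3LYP-D3(BJ)/def2-SVP in the gas phase. On this quantity, the blind forecast of -32.0 kcal/mol for the reaction energy in electronic energy between the separate, relaxed molecules of the two sides at ωB97M-V/def2-TZVP//B3LYP-D3(BJ)/def2-SVP in the gas phase was 1.9 kcal/mol too low, which counts as a hit.

From where else can the climb be counted? The two partners form a complex, and from there the same saddle point stands at a barrier of 28.2 kcal/mol in electronic energy above the complex of the two partners at ωB97M-V/def2-TZVP//B3LYP-D3(BJ)/def2-SVP in the gas phase.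

How far apart are the two zeros at the level of the geometries? Counted from the complex of the two partners the barrier in electronic energy at B3LYP-D3(BJ)/def2-SVP in the gas phase is 10.4 kcal/mol higher than counted from the separated molecules. One caution: in a basis of this size each partner borrows the other's basis functions once the two are close, which lowers the complex and the transition state by a few kcal/mol against the separated molecules (basis-set superposition).

What do other levels make of the same structures? Keeping the structures of the saddle point and of the minima on both sides as B3LYP-D3(BJ)/def2-SVP gave them, the barrier in electronic energy above the separated molecules in the gas phase is 15.8 kcal/mol at B3LYP-D3(BJ)/def2-SVP, 15.3 kcal/mol at PBE0-D3(BJ)/def2-SVP, 20.8 kcal/mol at ωB97X-D/6-311+G(d,p), 20.3 kcal/mol at ωB97X-D/def2-SVP and 20.7 kcal/mol at ωB97M-V/def2-TZVP.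

Each shift can be set against the geometry's own level. For one functional, in electronic energy in the gas phase, the change from B3LYP-D3(BJ)/def2-SVP to PBE0-D3(BJ)/def2-SVP//B3LYP-D3(BJ)/def2-SVP moves the barrier, counted from the separated molecules, by 0.5 kcal/mol, which counts as about the same. With another, in electronic energy in the gas phase, the change from B3LYP-D3(BJ)/def2-SVP to ωB97X-D/def2-SVP//B3LYP-D3(BJ)/def2-SVP raises the barrier, counted from the separated molecules, by 4.5 kcal/mol. Finally, in electronic energy in the gas phase, the change from B3LYP-D3(BJ)/def2-SVP to ωB97X-D/6-311+G(d,p)//B3LYP-D3(BJ)/def2-SVP raises the barrier, counted from the separated molecules, by 5.0 kcal/mol.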